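`N#C[C:5]([CH:9]=[CH2:3])=[CH2:2].CC(=O)/[CH:4]=[CH:8]/Cl`

Six atoms make up the ring in which the bonds change: C2, C5, C9, C3, C8 and C4, in that order around it. Four of them come from the diene `N#C[C:5]([CH:9]=[CH2:3])=[CH2:2]`, an open chain of four carbons. C2 and C3 are its two methylene ends, and C5 and C9 are its two inner carbons. The cyano group sits on C5, and C9 carries one hydrogen. The other two ring atoms come from the alkene `CC(=O)/[CH:4]=[CH:8]/Cl`, drawn with its two groups on opposite sides of the double bond. C4 carries an acetyl group, joined through its carbonyl carbon, and C8 carries a chlorine atom. Each of these two carbons also has one hydrogen.

The methylene ends of the diene are the atoms that reach the alkene. The new bond C3-C8 forms between the methylene end beside C9 and the carbon with the chlorine. The new bond C2-C4 forms between the methylene end beside C5 and the carbon with the acetyl group. In the same step, C8-C4 drops to a single bond, C5-C2 drops to a single bond, C3-C9 drops to a single bond, and C9-C5 rises to a double bond. No bond breaks, and every atom of both molecules stays in the product. The path taken here is endo, with the diene s-cis.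

The product `CC(=O)[C@@H:4]1[CH2:2][C:5](C#N)=[CH:9][CH2:3][C@H:8]1Cl` is a cyclohexene. The cyano group is still on C5, now a carbon of the ring double bond, and C2 and C3 are ring methylene groups. The acetyl group is on C4 and the chlorine on C8, neighbours on the ring, and both carbons are drawn as stereocentres. C2 lies between C4 and C5, and C3 lies between C8 and C9.

49 reactions that we have computed ourselves make up a card of this reaction's class: each, as drawn, a Diels-Alder reaction, each with a path that joins its two ends; all of them are computed here along the path that puts the dienophile's carbonyl, cyano or nitro group endo (under the diene, towards its two inner carbons) and places the carbon that bears it 1,3 to the diene's substituted carbon on the new ring, and pair a 2-substituted open-chain diene with an (E)-1,2-disubstituted alkene. A barrier counts from the separated molecules; all energies are electronic, at ωB97M-V/def2-TZVP//B3LYP-D3(BJ)/def2-SVP in the gas phase. The card's median barrier is 19.3 kcal/mol, and eight of ten of its barriers lie between 15.5 kcal/mol and 25.4 kcal/mol. Tried on its own members, each left out in turn, the median of the others misses the calculated barrier by 3.1 kcal/mol on the mean; 37% of these estimates lie within two kcal/mol. Left out in its turn, this reaction is given 19.3 kcal/mol. Calculated, the barrier is 16.7 kcal/mol. This barrier lies inside the span in which eight of ten of the card's barriers lie. The estimate missed by 2.6 kcal/mol, too high; that is about as large as the card's mean error of 3.1 kcal/mol. At the saddle point, for C3-C8 eight of ten of the card's reactions have 2.07 Å to 2.22 Å, the card estimates 2.15 Å, and the calculation gives 2.20 Å; for C2-C4 eight of ten of the card's reactions have 2.24 Å to 2.47 Å, the card estimates 2.32 Å, and the calculation gives 2.33 Å. Judged by how far the bond changes have come, the transition state is early.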